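On seeing `O=[N+]([O-])c1cccc(-[n:3]2[n:5][n:2][c:9](-c3ccccc3)[n:7]2)c1>>O=[N+]([O-])c1cccc([N-:3][N+:7]#[C:9]c2ccccc2)c1.[N:5]#[N:2]`, the forecaster thought of a ring that would have to break at two places at once. As drawn, from left to right, this step is a loss of dinitrogen from a 2,5-disubstituted tetrazole to a nitrile imine.

Reading the drawing for myself: the ring has five atoms. N3 carries the nitro-substituted phenyl ring, and C9 carries a plain phenyl group. N5 and N2 sit next to each other between them. C9-N2 and N3-N5 break, N5 and N2 leave as dinitrogen, and N3, N7 and C9 stay behind as the nitrile imine.

Back to the forecaster's line of thought. The forecaster reasoned that the ring would give up its special stabilisation before the triple bond of the departing dinitrogen could pay that cost back. It concluded that the step would be thermally demanding, and it put a figure on the barrier on that ground. The forecaster judged N3-N5 to be the weaker of the two breaking bonds. It reasoned that this bond should stretch further at the transition state, while C9-N2 should stretch less. To the forecaster, the nitro-substituted ring on N3 should stabilise the charge arriving at that end, and that should help the cleavage of N3-N5 along. The forecaster concluded that the transition state should be late, since the ring's stabilisation would be largely gone by then and the dinitrogen fragment would already be well separated. It guessed a length for each breaking bond from the same picture.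

Now the calculation, distances first and energies at the end of these notes. The path opens with a C9-N2 distance of 1.37 Å at the reactant end of the path and an N3-N5 distance of 1.34 Å. The optimised structure at the top of the climb has a C9-N2 distance of 1.78 Å at the transition state. The forecast of 1.85 Å for C9-N2 was 0.07 Å too long, which counts as a hit. Next comes an N3-N5 distance of 2.22 Å. The forecast of 2.10 Å for N3-N5 was 0.12 Å too short, which counts as a hit.

Distances only go so far, so on to the electrons. The bond orders are of Wiberg's kind, in the IAO basis and the charges are IAO charges, at B3LYP-D3(BJ)/def2-SVP. For the pair that breaks, the calculation has a C9-N2 bond order of 0.53 at the transition state and an N3-N5 bond order of 0.28. Two of the bonds that stay carry a C9-N7 bond order of 1.85 and an N5-N2 bond order of 2.55. Charges on the departing pair start at -0.10 e on N5 at the reactant end of the path and -0.20 e on N2. The same two atoms then carry -0.02 e on N5 at the transition state and -0.03 e on N2. For the carbon the pair of values is 0.18 e on C9 at the reactant end of the path and 0.14 e on C9 at the transition state.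

How far has each bond come? C9-N2 has made 60% of its change in bond order, and N3-N5 has made 78% of its change in bond order. On average the two breaking bonds stand at 69% of their change in bond order. The same structure gives a synchronicity of 0.87 at the transition state. Along the path the bonds change in one stage. Now the look of the transition state. The blind forecast that the transition state would be late holds: the transition state is late.

That leaves the energies. Unless something else is named, an energy here is an electronic energy at ωB97M-V/def2-TZVP on geometries from B3LYP-D3(BJ)/def2-SVP in the gas phase, and a barrier is counted from the reactant at its lowest located minimum. For the two sides of the step, the calculation arrives at a reaction energy in electronic energy between the separate, relaxed molecules of the two sides at ωB97M-V/def2-TZVP//B3LYP-D3(BJ)/def2-SVP in the gas phase that comes to 18.9 kcal/mol. The climb comes out as a barrier in electronic energy above the reactant at its lowest located minimum at ωB97M-V/def2-TZVP//B3LYP-D3(BJ)/def2-SVP in the gas phase that comes to 44.8 kcal/mol. The blind forecast of 40.0 kcal/mol for the barrier in electronic energy above the reactant at its lowest located minimum at ωB97M-V/def2-TZVP//B3LYP-D3(BJ)/def2-SVP in the gas phase was 4.8 kcal/mol too low.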